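In `COC(=O)O[C:5]1=[CH:1][C@H:7](c2ccccc2)[O:4][C:9](=O)[CH2:2]1>>COC(=O)O[C:5](/[CH:1]=[CH:7]/c1ccccc1)=[CH2:2].O=[C:9]=[O:4]` the bonds that have to break are C2-C9 and C7-O4; the remaining changes lie in bonds already present in the reactant.

The step drawn here, read from left to right, is a retro-hetero-Diels-Alder loss of carbon dioxide from a 3,6-dihydro-2-pyranone to a diene.

The reactant is a six-membered ring of C5, C1, C7, O4, C9 and C2, with a double bond between C5 and C1. C9 is the carbonyl carbon of the ring: it is bonded to O4, to C2 and, by a double bond, to an oxygen outside the ring. C2 is a methylene carbon between C9 and C5. C7 is a stereocentre that carries one hydrogen and a phenyl group, and it is joined to C1 and O4. C1 carries one hydrogen, and C5 carries a methoxycarbonyloxy group through its oxygen. Breaking C2-C9 and C7-O4 cuts the ring at two places and separates C9 with its two oxygens as carbon dioxide, in which O4-C9 rises to a double bond. The other product is an open chain of four carbons, C2, C5, C1 and C7. In this chain C2-C5 rises to a double bond, C5-C1 drops to a single bond, and C1-C7 rises to a double bond. That last double bond is drawn trans, with the phenyl group on C7 opposite C5 on C1, and C7 is a stereocentre no more.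

One level serves throughout, B3LYP-D3(BJ)/def2-SVP, and the energies are electronic; every structure stays as optimised in the gas phase; a solvent model changes the energy alone; every barrier is taken from the reactant at its lowest located minimum. This step's barrier stands at 24.8 kcal/mol in a conductor-like polarizable continuum model of acetonitrile and at 25.7 kcal/mol in the SMD (solvation model based on density) continuum model of acetonitrile; that makes a shift of +0.9 kcal/mol. Across the 493 steps counted in this class, the median of the shifts is +0.7 kcal/mol, and +0.3 kcal/mol to +1.1 kcal/mol is the span of eight in ten; this step belongs to those counted and lies within that span. With a further step of the class in view, the class's rule gives that step's barrier in the SMD model of acetonitrile as the one in the conductor-like model of acetonitrile plus 0.7 kcal/mol; the margin on that is 0.4 kcal/mol (so far does the span reach from its median); no error of a continuum model is in that margin, only the spread of the shift; the margin of this class is larger than half of its median shift (0.4 kcal/mol against 0.7 kcal/mol): in eight of ten counted steps the barrier shifts the same way, by +0.3 kcal/mol at one end and +1.1 kcal/mol at the other. For the step at hand, 24.8 kcal/mol plus 0.7 kcal/mol gives 25.5 kcal/mol, while the SMD model of acetonitrile gives 25.7 kcal/mol, a distance of 0.2 kcal/mol, inside the margin; the barrier in the conductor-like model of acetonitrile, left as it is, lies 0.9 kcal/mol from the value computed in the SMD model of acetonitrile.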